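`C[C:4](=O)[N:7](N)[C:3](N)=[O:9]`

Student: What does it do to the barrier of this acyl shift if the amino group on C3 is swapped for a hydroxy group?

Tutor: Start with what the drawings show. The amino member is `C[C:4](=O)[N:7](N)[C:3](N)=[O:9]`, and the hydroxy member is `C[C:4](=O)[N:7](N)[C:3](O)=[O:9]`. In both, N7 carries an amino group of its own and holds two carbonyl carbons, C4 of the acetyl group and C3. O9 is the carbonyl oxygen on C3. The step moves the acetyl group from nitrogen to oxygen: C4-O9 forms and N7-C4 breaks. N7-C3 rises to a double bond, and C3-O9 drops to a single bond. The atoms C4, N7, C3 and O9 form a ring of four atoms at the transition state. For the amino member the whole step reads `C[C:4](=O)[N:7](N)[C:3](N)=[O:9]>>C[C:4](=O)[O:9]/[C:3](N)=[N:7]/N`. The group that varies sits directly on C3, an atom of that ring which keeps both of its ring neighbours. It is next to O9 and to N7, the two atoms that trade the acetyl carbon.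

Now to what one would expect without any number. The forecaster reasoned that the barrier should depend on how readily O9 attacks C4. It thought that support for the growing double bond at N7-C3 should count as well. The forecaster held that an amino group would donate more strongly into the carbonyl group than a hydroxy group. The forecaster expected O9 of the amino member to be the stronger nucleophile. It also expected the hydroxy group to tie down its reactant through a contact with the acetyl oxygen, which would have to be partly given up on the climb. The forecaster concluded that both effects should point the same way.

A word on conventions comes next: unless something else is named, an energy here is an electronic energy at ωB97M-V/def2-TZVP on geometries from B3LYP-D3(BJ)/def2-SVP in the gas phase, and a barrier is counted from the minimum at the reactant end of the path. For the two climbs, the calculation gives that the barrier in electronic energy above the minimum at the reactant end of the path at ωB97M-V/def2-TZVP//B3LYP-D3(BJ)/def2-SVP in the gas phase of the hydroxy member lies 1.6 kcal/mol above that of the amino member. On the direction, the blind forecast that the amino member would have the lower barrier holds: the barrier in electronic energy above the minimum at the reactant end of the path at ωB97M-V/def2-TZVP//B3LYP-D3(BJ)/def2-SVP in the gas phase for the hydroxy member, 44.5 kcal/mol, is higher than that for the amino member, 42.9 kcal/mol. On the size, the blind forecast of 3.0 kcal/mol for the gap by which the amino member would lie below the other, both barriers taken in electronic energy above the minimum at the reactant end of the path at ωB97M-V/def2-TZVP//B3LYP-D3(BJ)/def2-SVP in the gas phase, came out 1.4 kcal/mol too large, which counts as a hit.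

Now look at the two transition states. For what follows, bond orders are Wiberg bond orders in the IAO basis, at B3LYP-D3(BJ)/def2-SVP. On where the saddle point lies along the path, the transition state is central in both members. O9 is the atom next to the varied group, and C4-O9 is the bond to ask about, then N7-C4. On these, the calculation gives that the two members are about the same in the mean share of their change in bond order that the two forming and breaking bonds have made, the share of its change in bond order that C4-O9 has made and the share of its change in bond order that N7-C4 has made, all at the transition state. How evenly the four bonds change is told by a synchronicity of 0.86 at the transition state of the amino member and a synchronicity of 0.81 at the transition state of the hydroxy member. As for where the step ends, the reaction energy in electronic energy between the minima at the two ends of the path at ωB97M-V/def2-TZVP//B3LYP-D3(BJ)/def2-SVP in the gas phase for the amino member, 25.6 kcal/mol, and that for the hydroxy member, 25.3 kcal/mol, are about the same. The geometries' own level gives a 44.8 kcal/mol barrier in electronic energy above the minimum at the reactant end of the path at B3LYP-D3(BJ)/def2-SVP in the gas phase for the amino member. Beside it stands a 46.2 kcal/mol barrier in electronic energy above the minimum at the reactant end of the path at B3LYP-D3(BJ)/def2-SVP in the gas phase for the hydroxy member.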